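In the reactant of `N#C/[CH:7]=[CH:9]\[CH2:5][N:4]=[N+:8]=[N-:3]>>N#C[C@H:7]([CH:9]=[CH2:5])[N:3]=[N+:8]=[N-:4]`, a cyano group sits on C7, one end of the C7-C9 double bond, and C9 is joined to the methylene carbon C5, which carries the azide group through N4. The azide chain runs from N4 through the central N8 to the terminal N3, and each of C7 and C9 carries one hydrogen. The cyano group and C5 lie on the same side of the double bond as drawn. The step drawn here, read from left to right, is a [3,3]-sigmatropic shift of an allylic azide (Winstein rearrangement). The N3-C7 bond forms, and the N4-C5 bond breaks. C7-C9 drops to a single bond, and C5-C9 rises to a double bond. In the product, C5 and C9 make up a vinyl group on C7, which now bears hydrogen, the cyano group and the azide group through N3, with N4 as the terminal nitrogen; C7 is a stereocentre as drawn. Barriers from the reactant at its lowest located minimum, in electronic energy, in the gas phase, on geometries optimised at B3LYP-D3(BJ)/def2-SVP. 29.4 kcal/mol at B3LYP-D3(BJ)/def2-SVP, 31.7 kcal/mol at ωB97M-V/def2-TZVP: this step's barrier moves by +2.3 kcal/mol between the two. The class's own record, 141 steps computed alike: a median move of +2.3 kcal/mol, eight of ten from +1.5 kcal/mol to +3.1 kcal/mol: this step lies inside that span. The ωB97M-V/def2-TZVP barrier of a next step computed alike is estimated from its B3LYP-D3(BJ)/def2-SVP barrier by adding the class's median, and 0.8 kcal/mol is the allowance: eight of ten or more of the counted steps lay inside. Two distances for this step: 2.3 kcal/mol between its barriers at B3LYP-D3(BJ)/def2-SVP and at ωB97M-V/def2-TZVP as they stand, 0.0 kcal/mol once the median is added (31.7 kcal/mol): the latter is within the allowance. The 141 steps counted include this step.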